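`CC(C)O[C@H:9]1[CH2:4][C:1](c2ccccc2)=[N:6]1`

The ring of the reactant, as drawn, has four members: three carbons and one nitrogen. C9 carries an isopropoxy group through its oxygen and one hydrogen, and it is bonded to N6 and to C4. C1 carries a phenyl group and is joined to N6 by a double bond and to C4 by a single bond. C4 is a methylene group with two hydrogens and nothing else on it. N6 stands between C1 and C9 and carries no group of its own. So the phenyl group and the isopropoxy group stand on the two ring carbons next to the nitrogen.

With labels on the reacting atoms, the step is drawn as `CC(C)O[C@H:9]1[CH2:4][C:1](c2ccccc2)=[N:6]1>>CC(C)O/[CH:9]=[N:6]/[C:1](c1ccccc1)=[CH2:4]`. As drawn, from left to right, this step is a four-electron ring opening of a 1-azetine.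

One bond breaks in the drawing: C4-C9. The ring is lost with it, and the right-hand side shows an open chain that runs from the isopropoxy oxygen through C9, N6 and C1 to C4. C4-C1 rises to a double bond. N6-C9 rises to a double bond. C1-N6 drops to a single bond. On the right, C1 still carries the phenyl group, and C9 still carries the isopropoxy group and its hydrogen.

The bond to watch along the path is C4-C9. By bond order is meant the Wiberg bond order in the IAO basis. Barriers are counted from the minimum at the reactant end of the path; unless something else is named they are given in electronic energy, in the gas phase, at B3LYP-D3(BJ)/def2-SVP.

How long is C4-C9 on the climb, and what is its bond order? 27% into the stretch of the path in which the bonds change, the electronic energy at B3LYP-D3(BJ)/def2-SVP in the gas phase stands at 17.1 kcal/mol above the minimum at the reactant end of the path; C4-C9 is 1.91 Å long (bond order 0.72).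

Where does the transition state lie? The transition state lies at 42% of the stretch of the path in which the bonds change. Judged by how far the bond changes have come, the transition state is central. The path has a single stage.

How high is the top of the path? The step has a 20.2 kcal/mol barrier in electronic energy above the minimum at the reactant end of the path at B3LYP-D3(BJ)/def2-SVP in the gas phase. Beside it stands a 23.1 kcal/mol barrier in electronic energy above the minimum at the reactant end of the path at ωB97M-V/def2-TZVP//B3LYP-D3(BJ)/def2-SVP in the gas phase.

At what point of the stretch does the breaking bond pass the middle of its change? C4-C9 reaches half of its change at 44% of the stretch of the path in which the bonds change.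

Past the top, how long is C4-C9, and what is its bond order? 49% into the stretch of the path in which the bonds change, the electronic energy at B3LYP-D3(BJ)/def2-SVP in the gas phase stands at 19.5 kcal/mol above the minimum at the reactant end of the path; C4-C9 is 2.12 Å long (bond order 0.42).

The point at 49% of that stretch is not the path's end: its energy stands 34.2 kcal/mol above the minimum at the product end of the path. The step has a reaction energy in electronic energy between the minima at the two ends of the path at B3LYP-D3(BJ)/def2-SVP in the gas phase that comes to -14.7 kcal/mol.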